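Two bonds have to be made in `COC(=O)[N:6]=[N+:2]=[N-:9].C[C:8]#[C:4]c1ccccn1>>COC(=O)[n:6]1[n:2][n:9][c:8](C)[c:4]1-c1ccccn1`: N6-C4 and N9-C8. None is drawn as breaking. What does the drawing say about these atoms? N6 carries the ester group and N9 is the terminal nitrogen of the azide, with N2 standing between them. C4 carries the pyridine ring and C8 carries the methyl group. N6 bonds to C4 and N9 bonds to C8, so a ring of five atoms closes: N6, N2, N9, C8 and C4. As drawn, from left to right, this step is a 1,3-dipolar cycloaddition of an azide to an alkyne.

A barrier needs a saddle point, and a saddle point needs a geometry. Here the saddle point and the minima on both sides were optimised at B3LYP-D3(BJ)/def2-SVP in the gas phase, and each other level is a single point on those geometries. Two questions stay open. How high is the saddle point? And how much does that number differ from one level to another?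

For what comes next, unless something else is named, barriers are counted from the separated molecules and given in electronic energy, in the gas phase, at B3LYP-D3(BJ)/def2-SVP. A sceptic asks for the differences before accepting any one value. Start with the level that keeps the basis set of the geometry's own level. With B3LYP-D3(BJ)/def2-SVP as the reference, B3LYP/def2-SVP//B3LYP-D3(BJ)/def2-SVP gives a barrier, counted from the separated molecules, that is 8.3 kcal/mol higher, in electronic energy in the gas phase. Then take the level that keeps the functional and changes the basis set. With B3LYP-D3(BJ)/def2-SVP as the reference, B3LYP-D3(BJ)/def2-TZVP//B3LYP-D3(BJ)/def2-SVP gives a barrier, counted from the separated molecules, that is 4.2 kcal/mol higher, in electronic energy in the gas phase.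

Those are differences, so what are the barriers themselves? The geometry's own level comes to a barrier of 14.5 kcal/mol at B3LYP-D3(BJ)/def2-SVP in the gas phase, in electronic energy, above the separated molecules. For the first of the other levels, the calculation arrives at a barrier of 22.8 kcal/mol at B3LYP/def2-SVP//B3LYP-D3(BJ)/def2-SVP in the gas phase, in electronic energy, above the separated molecules. For the second, the result is a barrier of 18.7 kcal/mol at B3LYP-D3(BJ)/def2-TZVP//B3LYP-D3(BJ)/def2-SVP in the gas phase, in electronic energy, above the separated molecules.

What remains to be known is the energy between the two ends of the step, and that too belongs to a level. The geometry's own level comes to a -64.8 kcal/mol reaction energy at B3LYP-D3(BJ)/def2-SVP in the gas phase, in electronic energy, between the separate, relaxed molecules of the two sides. The single point with the same basis set yields a -55.7 kcal/mol reaction energy at B3LYP/def2-SVP//B3LYP-D3(BJ)/def2-SVP in the gas phase, in electronic energy, between the separate, relaxed molecules of the two sides. The single point with the other basis set yields a -55.7 kcal/mol reaction energy at B3LYP-D3(BJ)/def2-TZVP//B3LYP-D3(BJ)/def2-SVP in the gas phase, in electronic energy, between the separate, relaxed molecules of the two sides.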